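Student: When someone quotes the barrier of this cycloaddition, which number do they mean?

Start with the drawn molecules, `Br[c:9]1o[cH:8][cH:5][cH:7]1` and `N#C/[CH:4]=[CH:2]/C#N`. In the five-membered ring, C9 carries a bromine and sits next to the ring oxygen. C8 sits on the other side of that oxygen and carries a hydrogen. C7 and C5 lie between them. In the alkene, C4 and C2 each carry one cyano group, on opposite sides of the double bond. Two bonds form, C9-C4 and C8-C2. C7-C5 rises to a double bond, while C9-C7, C5-C8 and C4-C2 each drop to a single bond. The result is `N#C[C@H]1[C@@H]2C=C[C@@](Br)(O2)[C@@H]1C#N`, with the oxygen as a bridge.

The forecaster reasoned that the two cyano groups pull electron density out of the alkene, and that this should bring the climb below that of a plain alkene. It reasoned that the bromine on C9 helps through its lone pairs but gets in the way of the new bond, so it expected the bromine to change the climb hardly at all and to take a bit off the driving force. The forecaster thought that the ring gives up its special stabilisation on reacting, so the energy released should stay moderate.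

Now a convention is needed: what follows is electronic energy at ωB97M-V/def2-TZVP on geometries from B3LYP-D3(BJ)/def2-SVP in the gas phase wherever nothing else is named, with each barrier counted from the separated molecules. The saddle point, where the reacting atoms make a ring of six, stands at a barrier in electronic energy above the separated molecules at ωB97M-V/def2-TZVP//B3LYP-D3(BJ)/def2-SVP in the gas phase that comes to 15.5 kcal/mol. The blind forecast of 21.0 kcal/mol for the barrier in electronic energy above the separated molecules at ωB97M-V/def2-TZVP//B3LYP-D3(BJ)/def2-SVP in the gas phase lies 5.5 kcal/mol over the calculated value. On the energy of the whole step, the blind forecast of -17.0 kcal/mol for the reaction energy in electronic energy between the separate, relaxed molecules of the two sides at ωB97M-V/def2-TZVP//B3LYP-D3(BJ)/def2-SVP in the gas phase lies 0.9 kcal/mol under the calculated value and counts as a hit.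

Next, walk through the kinds of energy for the same saddle point. With the vibrations' lowest level counted in, going from electronic energy to electronic energy with zero-point energy at B3LYP-D3(BJ)/def2-SVP in the gas phase raises the barrier, counted from the separated molecules, by 1.2 kcal/mol. As for the enthalpy, going from electronic energy to enthalpy at B3LYP-D3(BJ)/def2-SVP in the gas phase moves the barrier, counted from the separated molecules, by 0.5 kcal/mol, which counts as about the same. The free energy of activation is the difference in free energy between the saddle point and the starting molecules, and it is the quantity that enters a rate expression. For this step, going from electronic energy to free energy (harmonic, 1 atm) at B3LYP-D3(BJ)/def2-SVP in the gas phase raises the barrier, counted from the separated molecules, by 14.1 kcal/mol. The resulting figure is a barrier in free energy (harmonic, 1 atm) above the separated molecules at ωB97M-V/def2-TZVP//B3LYP-D3(BJ)/def2-SVP in the gas phase that comes to 29.6 kcal/mol. Changing the handling of the soft vibrations leads to a barrier in free energy (low modes after Grimme, 1 atm) above the separated molecules at ωB97M-V/def2-TZVP//B3LYP-D3(BJ)/def2-SVP in the gas phase that comes to 30.1 kcal/mol.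

The method is a further choice: on the geometries optimised at B3LYP-D3(BJ)/def2-SVP, the saddle point's and those of the minima on both sides, the barrier in electronic energy above the separated molecules in the gas phase comes to 13.6 kcal/mol at B3LYP-D3(BJ)/def2-SVP, 13.1 kcal/mol at M06-2X/6-31G(d), 18.6 kcal/mol at ωB97X-D/def2-TZVP and 15.5 kcal/mol at ωB97M-V/def2-TZVP. Against the geometry's own method, going from B3LYP-D3(BJ)/def2-SVP to M06-2X/6-31G(d)//B3LYP-D3(BJ)/def2-SVP, in electronic energy in the gas phase, moves the barrier, counted from the separated molecules, by 0.6 kcal/mol, which counts as about the same, and going from B3LYP-D3(BJ)/def2-SVP to ωB97X-D/def2-TZVP//B3LYP-D3(BJ)/def2-SVP, in electronic energy in the gas phase, raises the barrier, counted from the separated molecules, by 4.9 kcal/mol.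

Lastly the standard state, which with the same handling of soft vibrations yields a barrier in free energy (low modes after Grimme, 1 M) above the separated molecules at ωB97M-V/def2-TZVP//B3LYP-D3(BJ)/def2-SVP in the gas phase that comes to 28.2 kcal/mol.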